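`CCC(=O)C[C@@:5]1([O:9]C)[N:7]=[N:2]1`

You have two bonds to watch here, C5-N7 and C5-N2, and you can find both in the reaction as drawn: `CCC(=O)C[C@@:5]1([O:9]C)[N:7]=[N:2]1>>CCC(=O)C[C:5][O:9]C.[N:7]#[N:2]`. As drawn, from left to right, this step is a loss of dinitrogen from a diazirine to a carbene.

What is the starting molecule? It is `CCC(=O)C[C:5]1([O:9]C)[N:7]=[N:2]1`, and it holds a three-membered ring. The members of that ring are C5, N7 and N2. C5 is the one carbon of the ring, and a double bond joins N7 to N2. What else does C5 carry? It carries two groups outside the ring. One is a methoxy group, attached through O9. The other is a carbon chain: a methylene group, then a ketone carbonyl, then an ethyl group. So C5 has four neighbours: N7, N2, O9 and that methylene carbon.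

Which bonds have to break? C5-N7 breaks, and C5-N2 breaks. Both ring bonds to carbon are lost, and the ring opens out of existence with them. Which bonds have to be made? Compare the two sides and you find no new bond between atoms that were apart: N7 and N2 are neighbours on both sides.

What do you have on the right? You have two molecules. One is dinitrogen, `[N:7]#[N:2]`, in which a triple bond joins N7 to N2. The other is `CCC(=O)C[C:5][O:9]C`, the carbene, in which C5 has just two neighbours, O9 and the methylene carbon. The ketone carbonyl and the ethyl group are drawn the same on both sides.

In this class one molecule passes through the saddle point; level, geometries and harmonic frequencies: B3LYP-D3(BJ)/def2-SVP, gas phase; both barriers count from the reactant at its lowest located minimum. Zero-point energy is what a molecule's vibrations keep at absolute zero; a barrier takes in its change from starting point to saddle point. The barrier goes from 27.1 kcal/mol in electronic energy to 25.4 kcal/mol with zero-point energy: by -1.7 kcal/mol. Four in five of 53 counted reactions of the class show a correction from -2.4 kcal/mol to -1.7 kcal/mol, median -2.0 kcal/mol. A margin of 0.4 kcal/mol around the electronic barrier less 2.0 kcal/mol took in at least four in five of these reactions: keep it for a further reaction. 27.1 kcal/mol less 2.0 kcal/mol leaves 25.1 kcal/mol; computed: 25.4 kcal/mol; the gap, 0.3 kcal/mol, lies inside the margin.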